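As drawn, the azide `Fc1cccc([N:7]=[N+:6]=[N-:3])c1` carries its aryl ring on N7, with a fluorine meta on that ring, while N6 is the middle nitrogen and N3 the terminal one, with no substituent. The alkene `C/[CH:1]=[CH:4]\OC(F)(F)F` has a methyl group on C1 and a trifluoromethoxy group on C4, bound through its oxygen, and each of these two carbons also keeps one hydrogen. Every group of interest therefore sits directly on a reacting atom or next to one: the aryl ring on N7, the methyl group on C1, the oxygen on C4. Nothing in the drawing ties a given end of the azide to a given end of the double bond, and two pairings are open.

One pairing joins N7 to C1 and N3 to C4, as in `Fc1cccc([N:7]=[N+:6]=[N-:3])c1.C/[CH:1]=[CH:4]\OC(F)(F)F>>C[C@H:1]1[N:7](c2cccc(F)c2)[N:6]=[N:3][C@H:4]1OC(F)(F)F`. Its product, `C[C@@H:1]1[C@H:4](OC(F)(F)F)[N:3]=[N:6][N:7]1c1cccc(F)c1`, has the trifluoromethoxy-bearing carbon at the terminal nitrogen. The other pairing joins N7 to C4 and N3 to C1, as in `Fc1cccc([N:7]=[N+:6]=[N-:3])c1.C/[CH:1]=[CH:4]\OC(F)(F)F>>C[C@@H:1]1[N:3]=[N:6][N:7](c2cccc(F)c2)[C@@H:4]1OC(F)(F)F`. Its product, `C[C@@H:1]1[N:3]=[N:6][N:7](c2cccc(F)c2)[C@@H:4]1OC(F)(F)F`, has the trifluoromethoxy-bearing carbon at the substituted nitrogen. Each path makes two new bonds, and each closes a ring of five atoms as drawn. C1-C4 and N7-N6 each drop to a single bond on both paths. The two paths therefore differ in which carbon meets which nitrogen.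

The forecaster reasoned that the filled orbital of the alkene would feed the empty orbital of the azide. It reasoned that N3 would be the electrophilic end of the dipole and that negative charge would gather on N7. The aryl ring on N7 was expected to help hold that charge. The forecaster thought that C1 should be the nucleophilic site of the alkene, and that C4 should develop positive character as the oxygen pushes in. N3 would then reach for C1, and C4 would close onto N7. The forecaster argued that the other pairing would set N3 onto C4 against the polarization of both partners. The forecaster expected that the path with the trifluoromethoxy-bearing carbon at the substituted nitrogen would have the lower barrier.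

Unless something else is named, an energy here is an electronic energy at ωB97M-V/def2-TZVP on geometries from B3LYP-D3(BJ)/def2-SVP in the gas phase and a barrier is counted from the separated molecules. The blind forecast that the trifluoromethoxy-bearing carbon at substituted nitrogen path would have the lower barrier does not hold: the barrier in electronic energy above the separated molecules at ωB97M-V/def2-TZVP//B3LYP-D3(BJ)/def2-SVP in the gas phase on the trifluoromethoxy-bearing carbon at substituted nitrogen path, 21.1 kcal/mol, and that on the trifluoromethoxy-bearing carbon at terminal nitrogen path, 22.0 kcal/mol, are about the same.

The next question concerns the saddle points themselves. On both paths the reacting atoms form a ring of five atoms at the transition state. The two new bonds can be compared within each optimised structure. For the pairing of N7 with C1, N7-C1 at the transition state of the trifluoromethoxy-bearing carbon at terminal nitrogen path, 2.18 Å, is longer than N3-C4, 2.09 Å. Turning to the other pairing, N3-C1 at the transition state of the trifluoromethoxy-bearing carbon at substituted nitrogen path, 2.06 Å, is shorter than N7-C4, 2.19 Å.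

With both structures in view, the two barriers can be set side by side. In the calculation, the barrier in electronic energy above the separated molecules at ωB97M-V/def2-TZVP//B3LYP-D3(BJ)/def2-SVP in the gas phase of the trifluoromethoxy-bearing carbon at terminal nitrogen path and that of the trifluoromethoxy-bearing carbon at substituted nitrogen path lie 0.9 kcal/mol apart, which counts as about the same. The trifluoromethoxy-bearing carbon at substituted nitrogen path and the trifluoromethoxy-bearing carbon at terminal nitrogen path lie too close to name a winner.

What remains is how the two saddle points compare in character. For the progress of bond formation, the bond orders are of Wiberg's kind, in the IAO basis, at B3LYP-D3(BJ)/def2-SVP. On that measure, the mean share of their change in bond order that the two forming bonds have made at the transition state of the trifluoromethoxy-bearing carbon at substituted nitrogen path, 35%, and that at the transition state of the trifluoromethoxy-bearing carbon at terminal nitrogen path, 35%, are about the same. As for position along the path, the transition state is early in both paths. On the balance between the two forming bonds, the synchronicity at the transition state of the trifluoromethoxy-bearing carbon at terminal nitrogen path, 0.92, is larger than that at the transition state of the trifluoromethoxy-bearing carbon at substituted nitrogen path, 0.85.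

Beyond the saddle points lie the two products, and here the reaction energy in electronic energy between the separate, relaxed molecules of the two sides at ωB97M-V/def2-TZVP//B3LYP-D3(BJ)/def2-SVP in the gas phase on the trifluoromethoxy-bearing carbon at terminal nitrogen path, -29.4 kcal/mol, is higher than that on the trifluoromethoxy-bearing carbon at substituted nitrogen path, -33.3 kcal/mol. Finally, the barrier in electronic energy above the separated molecules at B3LYP-D3(BJ)/def2-SVP in the gas phase on the trifluoromethoxy-bearing carbon at terminal nitrogen path, 15.8 kcal/mol, is higher than that on the trifluoromethoxy-bearing carbon at substituted nitrogen path, 14.6 kcal/mol.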